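`FC(F)(F)[C:6]([CH:3]=[CH2:4])=[O:1].C1C[CH:7]=[CH:8]O1`

A trifluoromethyl group sits on C6, the carbonyl carbon of the ketone `FC(F)(F)[C:6]([CH:3]=[CH2:4])=[O:1]`, and C6 also bears a vinyl group made up of C3, which carries one hydrogen, and the methylene end C4. In the five-membered ring of the dihydrofuran `C1C[CH:7]=[CH:8]O1`, a double bond joins C7 and C8, each with one hydrogen; C8 bears the ring oxygen and C7 bears a ring methylene group. These two molecules are drawn as giving `FC(F)(F)[C:6]1=[CH:3][CH2:4][C@@H:8]2OCC[C@@H:7]2[O:1]1`. The step drawn here, read from left to right, is a hetero-Diels-Alder reaction of a heterodiene with an alkene. The heterodiene is the chain of four atoms O1, C6, C3 and C4 in the ketone, with O1 and C4 at its ends and the trifluoromethyl group on the inner atom C6. The alkene is the double bond between C7 and C8 in the dihydrofuran. Two bonds form: C4-C8 joins the methylene end of the heterodiene to the alkene carbon that bears the ring oxygen, and O1-C7 joins the carbonyl oxygen to the alkene carbon that bears the ring methylene group. C8-C7 drops to a single bond. C4-C3 drops to a single bond, and C6-O1 drops to a single bond. C3-C6 rises to a double bond. The new ring has six members, O1, C6, C3, C4, C8 and C7, and is fused to the five-membered ring through C7 and C8. C8 now bears C4 beside the ring oxygen, C7 now bears O1 beside the ring methylene group, and C6 bears O1 and the trifluoromethyl group on the new double bond. The geometries come from B3LYP-D3(BJ)/def2-SVP; the barriers, electronic energies in the gas phase, count from the separated molecules. This step's barrier reads 12.5 kcal/mol at B3LYP-D3(BJ)/def2-SVP and 17.3 kcal/mol at B3LYP-D3(BJ)/def2-TZVP, a move by +4.8 kcal/mol. The class's own record, 153 steps computed alike: a median move of +3.8 kcal/mol, eight of ten from +3.0 kcal/mol to +4.5 kcal/mol: this step lies over the upper end of that span. In eight of ten or more of these steps the class's median, added to the barrier at B3LYP-D3(BJ)/def2-SVP, gave the barrier at B3LYP-D3(BJ)/def2-TZVP to within 0.8 kcal/mol: on a next step of the class computed alike allow for that much. For this step the sum is 16.3 kcal/mol and the barrier at B3LYP-D3(BJ)/def2-TZVP 17.3 kcal/mol: 1.0 kcal/mol apart, outside the allowance.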